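The case under discussion is `CC[N+:9](=[CH2:6])[O-:5].C[N:8]=[CH2:2]>>CC[N:9]1[CH2:6][N:8](C)[CH2:2][O:5]1`. As drawn, from left to right, this step is a 1,3-dipolar cycloaddition of a nitrone to an imine.

C6-N8 and O5-C2 are the two bonds that have to be made, and C6-N9 and N8-C2 are the double bonds that have to go: each drops to a single bond. On the left stands the nitrone `[CH2:6]=[N+:9]([O-:5])CC`, whose N9 bears an ethyl group, a formal positive charge, the methylene carbon C6 and the oxygen O5, which carries the formal negative charge. Its partner, the imine `[CH2:2]=[N:8]C`, has a methyl group on N8 and a methylene carbon, C2, at the other end of the double bond. On the right stands one neutral molecule, `CC[N:9]1[CH2:6][N:8](C)[CH2:2][O:5]1`, a saturated five-membered ring running O5, N9, C6, N8, C2. In it, N9 carries the ethyl group and N8 the methyl group, each nitrogen with three single bonds, and the formal charges of the nitrone are absent.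

The two levels differ in how the energy is computed, not in the structures: the geometries are those of B3LYP-D3(BJ)/def2-SVP; by reaction energy is meant the difference between the separate, relaxed molecules of the two sides; the energies are electronic, in the gas phase. The reaction energy of this step is -23.0 kcal/mol at B3LYP-D3(BJ)/def2-SVP, -16.4 kcal/mol at B3LYP-D3(BJ)/def2-TZVP: a shift of +6.6 kcal/mol. Within the class, over 73 counted steps, the same change of level shifts the reaction energy by +7.7 kcal/mol in the median, by +6.9 kcal/mol to +9.6 kcal/mol in eight of ten; among those counted, this step lies under that span. On a further step of the class, add 7.7 kcal/mol to the value at B3LYP-D3(BJ)/def2-SVP, and the result estimates that step's reaction energy at B3LYP-D3(BJ)/def2-TZVP, allowing 1.9 kcal/mol (how far that span reaches from its median); it is the shift's spread that the margin measures: how near either level comes to the true value is another matter. This step by the rule: -23.0 kcal/mol plus 7.7 kcal/mol comes to -15.3 kcal/mol; at B3LYP-D3(BJ)/def2-TZVP the calculation gives -16.4 kcal/mol, 1.1 kcal/mol away, inside the margin; since the margin is the span's longer side, a step beyond the end nearer the median can still lie inside it. With the geometries unchanged, a better level, ωB97M-V/def2-TZVP, gives this step a reaction energy of -26.7 kcal/mol.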